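In `[H]/[N:3]=[N:6]\C(C)C[CH:5](C)[OH:8]` the carbon C5 carries a methyl group, the hydrogen H5 and the hydroxyl oxygen O8, which holds H8. A methylene group and a methyl-bearing carbon link C5 to N6, and N6 is double-bonded to N3, the terminal nitrogen with its own hydrogen.

What must happen to reach `CC(C[C:5](C)=[O:8])[NH:6][NH2:3]`? Two hydrogens change places. C5-H5 breaks and N6-H5 forms; O8-H8 breaks and N3-H8 forms. C5-O8 rises to a double bond, and N6-N3 drops to a single bond. The alcohol end becomes a ketone, and the nitrogen-nitrogen double bond becomes a hydrazine unit.

How are the reacting atoms arranged at the saddle point? They form a ring of six atoms: C5, H5, N6, N3, H8 and O8.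

Where do the structures come from, and how are the energies counted? For everything that comes next, the level is B3LYP-D3(BJ)/def2-SVP in the gas phase and the energies are given in electronic energy, unless something else is named; a barrier is counted from the minimum at the reactant end of the path. The saddle point and the minima on both sides were optimised there, and the two other levels are single points on those structures.

What does a change of level do to the barrier of this hydrogen transfer? Taking the level with the same basis set as a start, going from B3LYP-D3(BJ)/def2-SVP to B3LYP/def2-SVP//B3LYP-D3(BJ)/def2-SVP, in electronic energy in the gas phase, raises the barrier, counted from the minimum at the reactant end of the path, by 1.3 kcal/mol.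

And the remaining level? Here going from B3LYP-D3(BJ)/def2-SVP to ωB97M-V/def2-TZVP//B3LYP-D3(BJ)/def2-SVP, in electronic energy in the gas phase, raises the barrier, counted from the minimum at the reactant end of the path, by 8.9 kcal/mol.

How high, then, is the barrier itself in each case? In the same order of levels, keeping the structures of the saddle point and of the minima on both sides as B3LYP-D3(BJ)/def2-SVP gave them, the barrier in electronic energy above the minimum at the reactant end of the path in the gas phase is 43.8 kcal/mol at B3LYP-D3(BJ)/def2-SVP, 45.1 kcal/mol at B3LYP/def2-SVP and 52.7 kcal/mol at ωB97M-V/def2-TZVP.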